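The ring of atoms in which the bonds change closes in `CC(=O)[CH:7]=[N+:6]=[N-:3].CCC[C:1]#[N:9]>>CCC[C:1]1=[N:9][N:3]=[N:6][C@H:7]1C(C)=O`. The step drawn here, read from left to right, is a 1,3-dipolar cycloaddition of a diazo compound to a cyano group.

Two molecules stand on the left. The diazo compound `CC(=O)[CH:7]=[N+:6]=[N-:3]` holds the chain C7, N6, N3, with a positive formal charge on N6 and a negative formal charge on the terminal N3. The acetyl group stands on C7, the carbon end of this chain. The partner, butanenitrile `CCC[C:1]#[N:9]`, has its cyano group drawn as the triple bond C1-N9, and a propyl chain stands on C1. One molecule stands on the right, `CCC[C:1]1=[N:9][N:3]=[N:6][C@H:7]1C(C)=O`, and it is a five-membered ring with no formal charges. The diazo compound gives three atoms to this ring, C7, N6 and N3, and the cyano group gives two, C1 and N9. Two bonds are new on the product side. C7-C1 forms between the carbon end of the diazo chain and the cyano carbon. N3-N9 forms between the terminal nitrogen of that chain and the cyano nitrogen. C7-N6, drawn double on the left, drops to a single bond. C1-N9 is drawn as a double bond on the right. No connection between two atoms of the left side is gone from the right side. C7 is drawn as a stereocentre in the product, with one of its two mirror forms shown.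

Geometries, harmonic frequencies and energies are all computed at B3LYP-D3(BJ)/def2-SVP in the gas phase; the class is one in which two molecules become one; both reaction energies are differences between the separate, relaxed molecules of the two sides, product side less reactant side. A correction of +3.4 kcal/mol leads from this step's reaction energy of -3.7 kcal/mol in electronic energy to -0.3 kcal/mol with zero-point energy. Every vibration keeps some energy even at absolute zero, its zero-point energy; two molecules end as one, so free motion has turned into further vibrations, and the product side holds more zero-point energy. Over 22,029 computed steps of every class in which two molecules become one (up to 28 non-hydrogen atoms), the median correction is +4.5 kcal/mol, four in five from +3.4 kcal/mol to +5.6 kcal/mol; for a step whose class is not counted, that gives: electronic reaction energy plus 4.5 kcal/mol, margin 1.1 kcal/mol. That margin comes from the classes counted, most of them cycloadditions, and holds less often outside them. Set apart as this class, 63 counted steps show a median correction of +4.0 kcal/mol, with +3.2 kcal/mol to +4.6 kcal/mol for four in five; this step lies inside that range. Knowing the class sharpens the estimate: add 4.0 kcal/mol to the electronic reaction energy of a further step to reach the one with zero-point energy, margin 0.8 kcal/mol (how far that range reaches from its median); both margins are on the correction between the two kinds of energy, neither on the level's own error. The coarser rule, worked on this step, gives 0.8 kcal/mol where the calculation has -0.3 kcal/mol: 1.1 kcal/mol apart, inside the coarser rule's margin of 1.1 kcal/mol. With the class known, -3.7 kcal/mol plus 4.0 kcal/mol comes to 0.3 kcal/mol, which leaves 0.6 kcal/mol to the computed -0.3 kcal/mol, inside the class's margin of 0.8 kcal/mol; here the class's rule comes nearer.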